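`CC(=O)/[CH:4]=[N+:8](/C)[O-:6].c1coc([C:9]#[N:3])n1`

An acetyl group and one hydrogen sit on C4 of the nitrone `CC(=O)/[CH:4]=[N+:8](/C)[O-:6]`, while N8 carries a methyl group and O6, with a formal positive charge on N8 and a formal negative charge on O6. The nitrile `c1coc([C:9]#[N:3])n1` has C9 triply bonded to N3 and attached to an oxazole ring at the ring carbon between its oxygen and its nitrogen. On the product side stands one molecule, `CC(=O)[C@@H:4]1[N:8](C)[O:6][C:9](c2ncco2)=[N:3]1`. The step drawn here, read from left to right, is a 1,3-dipolar cycloaddition of a nitrone to a nitrile.

Two bonds form: C4-N3 joins the nitrone carbon to the nitrile nitrogen, and O6-C9 joins the nitrone oxygen to the nitrile carbon. C4-N8 drops to a single bond, and N3-C9, triple in the nitrile, stands as a double bond in the product. The new ring has five members and runs C4, N8, O6, C9, N3. C4 carries hydrogen, the acetyl group, N8 and N3, and is drawn as a stereocentre. C9 bears O6, N3 and the oxazole ring. N8 bears the methyl group, C4 and O6, and the product has no formal charges.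

One set of geometries, optimised at B3LYP-D3(BJ)/def2-SVP, serves both levels; a reaction energy is the difference between the separate, relaxed molecules of the two sides; electronic energies in the gas phase are used throughout. For this step the calculation gives a reaction energy of -24.1 kcal/mol at B3LYP-D3(BJ)/def2-SVP and of -18.3 kcal/mol at B3LYP-D3(BJ)/def2-TZVP: the reaction energy shifts by +5.8 kcal/mol. Within the class, over 67 counted steps, the shift has a median of +7.3 kcal/mol, eight of ten from +6.0 kcal/mol to +8.2 kcal/mol; this step, one of those counted, lies under that span. Given a further step of the class, add 7.3 kcal/mol to its reaction energy at B3LYP-D3(BJ)/def2-SVP to estimate the one at B3LYP-D3(BJ)/def2-TZVP; 1.3 kcal/mol is the margin (how far that span reaches from its median); the margin tells how well the one level can stand in for the other in this class, not how accurate either is. Worked on this step, -24.1 kcal/mol plus 7.3 kcal/mol makes -16.8 kcal/mol; the value computed at B3LYP-D3(BJ)/def2-TZVP is -18.3 kcal/mol, a gap of 1.5 kcal/mol, outside the margin.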